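`COC(=O)[C:5]#[N+:7][S-:6].O=C(C1CC1)[CH:4]=[CH2:8]`

Where do C5-C8 and S6-C4 come from, and what becomes of C5-N7 and C8-C4, in this reaction: `COC(=O)[C:5]#[N+:7][S-:6].O=C(C1CC1)[CH:4]=[CH2:8]>>COC(=O)[C:5]1=[N:7][S:6][C@H:4](C(=O)C2CC2)[CH2:8]1`? The step drawn here, read from left to right, is a 1,3-dipolar cycloaddition of a nitrile sulfide to an alkene.

Look at the left side with me. The nitrile sulfide, `COC(=O)[C:5]#[N+:7][S-:6]`, offers a chain of three reacting atoms: C5, N7 and S6. You see C5 triply bonded to N7, N7 with a formal positive charge, and S6 at the end of the chain with a formal negative charge. What else sits on that chain? One group: C5 carries a methyl ester. The alkene, `[CH2:8]=[CH:4]C(=O)C1CC1`, is a vinyl ketone. Its double bond runs between C4 and C8. C8 is a bare methylene end, and C4 carries one hydrogen and the ketone carbonyl, whose carbon bears a cyclopropyl ring.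

Now pair the ends for yourself. Which atom meets which? C5 meets C8, so C5-C8 is a new bond, and S6 meets C4, so S6-C4 is a new bond. That makes two bonds that form. And the broken ones? Nothing in this step breaks outright. C5-N7 drops from a triple to a double bond, and C8-C4 drops to a single bond.

What do you get? The product, `COC(=O)[C:5]1=[N:7][S:6][C@H:4](C(=O)C2CC2)[CH2:8]1`, holds a new five-membered ring of C5, N7, S6, C4 and C8, with no formal charges on it. C5 now bears the ester and a double bond to N7, C4 bears S6, the ketone and its hydrogen, and C8 is a ring methylene between C5 and C4.

Geometries from B3LYP-D3(BJ)/def2-SVP; on them electronic energies in the gas phase, barriers from the complex of the two partners. Counted from the separated molecules this step's barrier at B3LYP/def2-SVP is 5.5 kcal/mol: the two first bind to a complex 2.2 kcal/mol below them, and it is from that complex that the climb to the saddle point starts; so the barriers here count from it. The depth of the complex is no sharp number here: in a double-zeta basis close partners borrow each other's basis functions, and that lowers both the complex and the transition state by a few kcal/mol against the separated molecules. Between B3LYP/def2-SVP and B3LYP-D3(BJ)/def2-SVP this step's barrier moves by +0.8 kcal/mol: from 7.7 kcal/mol to 8.5 kcal/mol. The 667 steps of its class computed alike show -2.7 kcal/mol in the median for that change, eight of ten between -3.8 kcal/mol and -1.2 kcal/mol: this step lies over the upper end of that span. For a next step of this class computed alike: add the class's median to the barrier at B3LYP/def2-SVP and allow for 1.5 kcal/mol: in eight of ten or more of these steps the sum lay that near the barrier at B3LYP-D3(BJ)/def2-SVP. This step's own sum, 5.0 kcal/mol, misses its barrier at B3LYP-D3(BJ)/def2-SVP by 3.5 kcal/mol: more than the allowance; taken as it is, the barrier at B3LYP/def2-SVP misses that at B3LYP-D3(BJ)/def2-SVP by 0.8 kcal/mol; this step is itself among the 667 steps counted.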